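Question: how does the ring close in `Clc1cccc([N:5]=[N+:3]=[N-:4])c1.C[C:6]#[C:9]Br>>C[c:6]1[n:5](-c2cccc(Cl)c2)[n:3][n:4][c:9]1Br`, what does the transition state look like, and how high is the barrier?

To name the two molecules, partner A is `[N-:4]=[N+:3]=[N:5]c1cccc(Cl)c1`, which bears N3, N4 and N5, and partner B is `C[C:6]#[C:9]Br`, which bears C6 and C9. The frontier orbitals come first. The calculation places the HOMO of partner A at -6.6 eV at B3LYP-D3(BJ)/def2-SVP and the LUMO of partner B at 0.3 eV at B3LYP-D3(BJ)/def2-SVP. In the opposite direction stand the HOMO of partner B at -6.9 eV at B3LYP-D3(BJ)/def2-SVP and the LUMO of partner A at -1.4 eV at B3LYP-D3(BJ)/def2-SVP. Which pairing lies closer in energy? For the two gaps, the gap from the HOMO of partner A to the LUMO of partner B at B3LYP-D3(BJ)/def2-SVP, 6.9 eV, is larger than the gap from the HOMO of partner B to the LUMO of partner A at B3LYP-D3(BJ)/def2-SVP, 5.6 eV.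

Now the bonds, read from the drawn structures. N5, the nitrogen that carries the chlorophenyl ring, is joined to C6, the alkyne carbon with the methyl group: N5-C6 forms. N4, the terminal nitrogen of the azide group, is joined to C9, the carbon that bears bromine: N4-C9 forms. N3 links N4 and N5, so a five-membered ring closes, and the product is `Cc1c(Br)nnn1-c1cccc(Cl)c1`.

How close have the ends come at the saddle point? In the optimised structure N5-C6 at the transition state, 2.29 Å, is longer than N4-C9, 2.14 Å. How does that difference in length show in the bonding? Here the bond orders are of Wiberg's kind, in the IAO basis and the charges are IAO charges, at B3LYP-D3(BJ)/def2-SVP. By these bond orders the bond order of N4-C9 at the transition state, 0.31, is larger than that of N5-C6, 0.23. In terms of progress, at the transition state, N4-C9 and N5-C6 are about equally far along. Where between the two ends of the path does this structure lie? By the same measure, the transition state is early, and along the path the bonds change in one stage.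

What does it cost to bring each partner into shape? For all energies, the level is PBE0-D3(BJ)/def2-TZVP//B3LYP-D3(BJ)/def2-SVP in the gas phase and the energies are given in electronic energy, unless something else is named; a barrier is counted from the complex of the two partners. For the distortion, the electronic distortion energy of partner A at B3LYP-D3(BJ)/def2-SVP in the gas phase, 18.0 kcal/mol, is larger than that of partner B, 11.4 kcal/mol.

How high is the climb? The computed answer is a barrier of 24.0 kcal/mol in electronic energy above the complex of the two partners at PBE0-D3(BJ)/def2-TZVP//B3LYP-D3(BJ)/def2-SVP in the gas phase. Where does the step end? The ring closure comes with a -70.4 kcal/mol reaction energy in electronic energy between the minima at the two ends of the path at PBE0-D3(BJ)/def2-TZVP//B3LYP-D3(BJ)/def2-SVP in the gas phase.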